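`O=C[C@H:5](F)[CH2:4][O:8][CH:7]=[O:6]`

Look first at what stands around the reacting atoms. C5 carries a fluorine, an aldehyde group and H5. Its neighbour C4 is a methylene carbon, and C4 holds the formate group through O8. The formate carbon C7 bears the carbonyl oxygen O6.

The reaction as drawn is `O=C[C@H:5](F)[CH2:4][O:8][CH:7]=[O:6]>>[OH:6][CH:7]=[O:8].O=C[C:5](F)=[CH2:4]`.

As drawn, from left to right, this step is an ester pyrolysis (syn elimination of an acid from a carboxylic or carbonic ester).

In it H5-O6 forms, H5-C5 breaks and C4-O8 breaks. C5-C4 rises to a double bond, O8-C7 rises to a double bond and C7-O6 drops to a single bond. The reacting atoms make up a ring of six atoms at the transition state.

From these structures the forecaster reasoned that the aldehyde group and the fluorine on C5 would acidify H5. Then the hydrogen should move first, and the breaking of C4-O8 should lag behind it. The forecaster expected a path in one stage with a single transition state, H5 essentially transferred and C4-O8 only partly stretched. That geometry would still be roughly central overall. The forecaster reasoned that primary C4 could not stabilise positive charge, so the cleavage of C4-O8 would have no assistance. The groups on C5 should lower the barrier somewhat, and the barrier would stay near the lower end of the range for eliminations of this kind.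

Now the path itself. Here the level is B3LYP-D3(BJ)/def2-SVP in the gas phase, energies are told in electronic energy and a barrier is measured from the minimum at the reactant end of the path, save where something else is named. By bond order is meant the Wiberg bond order in the IAO basis, by charge the IAO charge. Watch the bonds at H5 and at O8: the point at 26% of the stretch of the path in which the bonds change has an electronic energy at B3LYP-D3(BJ)/def2-SVP in the gas phase of 16.3 kcal/mol above the minimum at the reactant end of the path, with 1.66 Å for H5-O6 (bond order 0.08), 1.10 Å for H5-C5 (0.79), 1.51 Å for C4-O8 (0.89). Next, at the same atoms, the point at 61% of that stretch has an energy of 41.8 kcal/mol, with 1.14 Å for H5-O6 (bond order 0.52), 1.51 Å for H5-C5 (0.30), 1.77 Å for C4-O8 (0.54). The point at 61% of that stretch is not the path's end: its energy stands 41.8 kcal/mol above the minimum at the product end of the path. The step has a reaction energy of 0.0 kcal/mol at B3LYP-D3(BJ)/def2-SVP in the gas phase, in electronic energy, between the minima at the two ends of the path.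

How high is the barrier? The calculation gives a barrier of 46.5 kcal/mol at ωB97M-V/def2-TZVP//B3LYP-D3(BJ)/def2-SVP in the gas phase, in electronic energy, above the minimum at the reactant end of the path. Beside it stands a barrier of 41.8 kcal/mol at B3LYP-D3(BJ)/def2-SVP in the gas phase, in electronic energy, above the minimum at the reactant end of the path. The blind forecast of 42.0 kcal/mol for the barrier in electronic energy above the minimum at the reactant end of the path at B3LYP-D3(BJ)/def2-SVP in the gas phase came out 0.2 kcal/mol too high, which counts as a hit.

Where does the transition state lie? The blind forecast that the transition state would be central holds: early or late is judged here by the bond orders: on average the three forming and breaking bonds have come 60% of their way at the transition state (early under 40%, late over 60%), which makes it central; the place on the way, in per cent of the stretch, is a second measure.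

How many stages does the path have? The blind forecast that the path would run in one stage holds: the path has a single stage.

Do the bonds change together or one after the other? H5-O6 is half changed at 56% of the stretch of the path in which the bonds change. C4-O8 is half changed at 64% of that stretch. The blind forecast that H5-O6 would change before C4-O8 along the path has the numbers leaning in its favour: they put H5-O6 ahead, though not by enough on every measure for a firm call.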